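In the reaction `[CH2:6]=[N+:8]=[N-:2].C[CH:1]=[S:5]>>C[C@@H:1]1[N:2]=[N:8][CH2:6][S:5]1`, the groups at the reacting atoms can be read directly from the drawing. C6, the carbon end of diazomethane `[CH2:6]=[N+:8]=[N-:2]`, bears two hydrogens and no other substituent. C1, the thiocarbonyl carbon of thioacetaldehyde `C[CH:1]=[S:5]`, bears one hydrogen and a methyl group, and this methyl group is the one carbon substituent on any of the reacting atoms. N2, N8 and S5 carry no substituent: N8 is the central nitrogen of the diazo unit, N2 is its terminal nitrogen, and S5 is the terminal sulfur of the thiocarbonyl group. The formal charges of the drawing stand on the diazo unit, plus on N8 and minus on N2. As drawn, from left to right, this step is a 1,3-dipolar cycloaddition of a diazo compound to a thiocarbonyl group.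

Two new bonds are drawn. C6-S5 forms between the methylene carbon and the sulfur, and N2-C1 forms between the terminal nitrogen and the thiocarbonyl carbon. C6-N8 drops to a single bond, and S5-C1 drops to a single bond. N8-N2 is drawn double on both sides of the arrow. Every link present in the two reactants survives in the drawn product, so no bond is lost outright. At the saddle point, the reacting atoms C1, N2, N8, C6 and S5 form a ring of five atoms.

The product `C[C@@H:1]1[N:2]=[N:8][CH2:6][S:5]1` is drawn as a closed ring that runs from C1 through N2, N8, C6 and S5 back to C1. In this product S5 stands between C1 and C6, and the two nitrogens stand between C1 and C6 on the other side. C6 remains a methylene group, now with N8 and S5 as its ring neighbours. The methyl group stays on C1, which has four different neighbours in the product: the methyl carbon, a hydrogen, N2 and S5. This centre is drawn with one defined configuration. The product carries no formal charges.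

A bond's progress is the share made of its change in Wiberg bond order from end to end of the path; the energies, electronic, in the gas phase, at B3LYP-D3(BJ)/def2-SVP, count from the complex of the two partners. This step's barrier is 6.1 kcal/mol and its reaction energy -27.0 kcal/mol. The saddle point in numbers: C6-S5 2.48 Å (bond order 0.33) and N2-C1 2.26 Å (bond order 0.30). There the two forming bonds have come 30% of their way on the mean; in its class, 49 steps computed alike, the median is 31% and eight of ten lie between 27% and 37%: this step lies inside that span. Cut in two at their median reaction energy, -23.1 kcal/mol, these steps part so: the more downhill half has its saddle points at a median of 28%, the other half at 36%: in this class the bonds have come less far at the saddle points of the more downhill steps; this step is of the more downhill half. Three classes computed alike, in the order of their median reaction energies, each with that median and with the median of how far the bonds have come at its saddle points: a 1,3-dipolar cycloaddition of a nitrone to an alkyne, 229 steps: -43.2 kcal/mol, 31%; this step's class, 49 steps: -23.1 kcal/mol, 31%; a Cope rearrangement, 509 steps: -2.0 kcal/mol, 49%. Eight of ten or more of the steps of this step's class keep within 6 points of its median; allow for as much on a next step of the class; less far the more downhill that next step is. B3LYP-D3(BJ)/def2-SVP puts this step's reaction energy too high: on the same geometries ωB97M-V/def2-TZVP gives -34.2 kcal/mol. At ωB97M-V/def2-TZVP the median reaction energy for this step's class would be about -31 kcal/mol in place of -23.1 kcal/mol.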